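Student: How does the five-membered ring of this product get built from the two partners?

Tutor: Let us start from the drawing and read it atom by atom. Here is the reaction as drawn: `COC(=O)[C:5]#[N+:6][S-:9].COC[C:8]#[N:1]>>COC[c:8]1[s:9][n:6][c:5](C(=O)OC)[n:1]1`.

On the left stand two small molecules. In one, C5 is triple-bonded to N6 and carries the methyl ester group directly. N6 bears a formal positive charge, and S9, bonded to N6 alone, bears a formal negative charge. So this molecule offers a chain of three atoms, C5, N6 and S9, with the ester group at the carbon end and a sulfur with no other neighbour at the opposite end. In the other molecule, C8 is triple-bonded to N1. C8 carries a methylene unit, and that methylene bears the methoxy group. N1 carries no substituent.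

On the right, the ring runs S9, N6, C5, N1, C8 and back to S9. The ester group is still on C5, and the methoxymethyl group is still on C8.

As drawn, from left to right, this step is a 1,3-dipolar cycloaddition of a nitrile sulfide to a cyano group.

Comparing the two sides, two bonds form. C5-N1 joins the carbon bearing the ester group to the cyano nitrogen, and S9-C8 joins the sulfur to the cyano carbon. C5-N6 and N1-C8 are drawn triple on the left and as ring bonds on the right.

Now we fix our terms for walking along the path. What follows is electronic energy at B3LYP-D3(BJ)/def2-SVP in the gas phase, with each barrier counted from the complex of the two partners, wherever nothing else is named. By bond order is meant the Wiberg bond order in the IAO basis.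

Take the pair C5 and N1 and the pair S9 and C8. The point at 25% of the stretch of the path in which the bonds change has an electronic energy at B3LYP-D3(BJ)/def2-SVP in the gas phase of 9.9 kcal/mol above the complex of the two partners, with 2.21 Å for C5-N1 (bond order 0.19), 2.73 Å for S9-C8 (0.17).

Where does the transition state lie? 31% of the stretch of the path in which the bonds change lies before the transition state.

How high does it stand? The climb comes out as a barrier of 10.3 kcal/mol above the complex of the two partners, in electronic energy at B3LYP-D3(BJ)/def2-SVP in the gas phase, and beside it stands a barrier of 12.6 kcal/mol above the complex of the two partners, in electronic energy at ωB97M-V/def2-TZVP//B3LYP-D3(BJ)/def2-SVP in the gas phase.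

How much of their change in bond order have the two forming bonds made at that point? The two forming bonds have made 20% of their change in bond order at the transition state, on average: by that measure (under 40% early, over 60% late) it is early; where it lies on the way, in per cent of the stretch, is another measure.

The path has a single stage.

Next, look again at the pair C5 and N1 and the pair S9 and C8. The point at 75% of the stretch of the path in which the bonds change has an electronic energy at B3LYP-D3(BJ)/def2-SVP in the gas phase of 20.0 kcal/mol below the complex of the two partners, with 1.52 Å for C5-N1 (bond order 1.00), 2.19 Å for S9-C8 (0.77).

The path goes on beyond the point at 75% of that stretch: the energy there is still 26.9 kcal/mol above the minimum at the product end of the path. The calculation gives a -46.9 kcal/mol reaction energy between the minima at the two ends of the path, in electronic energy at B3LYP-D3(BJ)/def2-SVP in the gas phase.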